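In `C[C@H:2]([C:4](N)=O)/[CH:8]=[NH+:3]\[CH2-:9]>>C/[CH:2]=[CH:8]\[NH:3][CH2:9][C:4](N)=O` C9-C4 forms. In the same step C4-C2 breaks. The steps of one class all share one pattern of changing bonds between the same elements; in this step a carbon-carbon bond forms, a carbon-carbon bond breaks, a carbon-carbon single bond becomes a double bond and a carbon-nitrogen double bond becomes a single bond; the members are steps that start from one molecule, taken from a public data set and computed anew. In the steps of one class the same bonds change and the same ones share an atom; the members have at most 9 non-hydrogen atoms. The reactant is an open chain that carries two opposite formal charges on neighbouring atoms. C9 is a methylene end with the formal negative charge, and it is bonded to N3, which bears one hydrogen and the formal positive charge. N3 is doubly bonded to C8, a carbon with one hydrogen, and C8 is bonded to C2. C2 is the stereocentre of the reactant: it bears a methyl group, one hydrogen and C4. C4 is the carbonyl carbon of a primary amide group, with its oxygen and its amino nitrogen attached. In this step the amide group changes its carbon, from C2 to C9. The product is neutral and has no stereocentre. In it, C8-C2 rises to a double bond, and C2 bears the methyl group and one hydrogen. N3 is a neutral nitrogen with one hydrogen, and C9 is a methylene group between N3 and C4. Barriers from the minimum at the reactant end of the path, in electronic energy, in the gas phase, on geometries optimised at B3LYP-D3(BJ)/def2-SVP. Between B3LYP-D3(BJ)/def2-SVP and ωB97M-V/def2-TZVP this step's barrier moves by -4.1 kcal/mol: from 23.1 kcal/mol to 19.0 kcal/mol. Over 38 steps of the class, computed alike, that change has a median of +0.7 kcal/mol; its middle eight tenths run from -3.6 kcal/mol to +3.0 kcal/mol: this step lies under the lower end of that span. A median move of +0.7 kcal/mol is less than the scatter around it: the allowance counts for more than the median; for a next step of this class computed alike, add the class's median to its barrier at B3LYP-D3(BJ)/def2-SVP and allow 4.3 kcal/mol either way for the barrier at ωB97M-V/def2-TZVP: it held in eight of ten or more of these steps. This step's own barriers, 23.1 kcal/mol at B3LYP-D3(BJ)/def2-SVP and 19.0 kcal/mol at ωB97M-V/def2-TZVP, differ by 4.1 kcal/mol; the sum with the median, 23.8 kcal/mol, is 4.8 kcal/mol off, outside the allowance; on this step the median added makes the miss larger, not smaller. This step is itself among the 38 steps counted.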